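`COC(=O)[C:1]1=[C:8](c2ccccc2F)[N:5](C)[C:6](=[O:7])[C:9]1=[O:2]>>COC(=O)[C:1](/[C:8](c1ccccc1F)=[N:5]/C)=[C:9]=[O:2].[C-:6]#[O+:7]`

`COC(=O)[C:1]1=[C:8](OC)[N:5](C)[C:6](=[O:7])[C:9]1=[O:2]>>COC(=O)[C:1](/[C:8](OC)=[N:5]/C)=[C:9]=[O:2].[C-:6]#[O+:7]`

As drawn, from left to right, either reaction is a loss of carbon monoxide from a pyrrole-2,3-dione to an imidoylketene.

Same in both reactions: a five-membered ring of four carbons and one nitrogen. Going round it, the atoms are C1, C8, N5, C6 and C9, and C9 is bonded back to C1. C1 and C8 share the ring's double bond. C1 carries a methyl ester and N5 a methyl group. C6 and C9 are neighbouring ring carbonyl carbons, C6 double-bonded to O7 and C9 double-bonded to O2, and C6 sits between N5 and C9.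

Also the same in both: N5-C6 breaks and C6-C9 breaks. Two bonds break and none forms. C6 leaves the ring with O7 still on it, and the ring is open. Then C1-C8 drops to a single bond, N5-C8 rises to a double bond, C9-C1 rises to a double bond, and C6-O7 rises to a triple bond.

Products: carbon monoxide from C6 and O7, plus an open-chain molecule with the ketene end at C9 and O2 and the imine at C8 and N5. The ester stays on C1 and the methyl group on N5.

The one change is the group on C8. In the 2-fluorophenyl member it is a benzene ring bound to C8 through a ring carbon, with fluorine on the neighbouring ring carbon. In the methoxy member it is an oxygen bound to C8 and carrying a methyl group. C8 belongs to neither breaking bond, but it is bonded directly to N5, one end of N5-C6. The group stays on C8 in the product.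

A gap is called only where it is larger than 1.0 kcal/mol; each structure is optimised at B3LYP-D3(BJ)/def2-SVP, and the harmonic frequencies are computed on it at the same level; both members' barriers are counted from the reactant at its lowest located minimum; all barriers here come from one level, B3LYP-D3(BJ)/def2-SVP, in the gas phase; a zero-point-corrected energy holds the electronic energy and the zero-point energy of the harmonic vibrations.

The barriers in electronic energy are 45.4 kcal/mol for the 2-fluorophenyl member and 46.6 kcal/mol for the methoxy member, a gap of 1.2 kcal/mol with the 2-fluorophenyl member as the lower.

For the 2-fluorophenyl member the barrier in the zero-point-corrected energy is 42.1 kcal/mol, for the methoxy member it is 43.2 kcal/mol, a gap of 1.1 kcal/mol with the 2-fluorophenyl member as the lower.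

The barriers move by -3.3 kcal/mol for the 2-fluorophenyl member and by -3.4 kcal/mol for the methoxy member between electronic energy and the zero-point-corrected energy: the gap (the methoxy member's barrier less the 2-fluorophenyl member's) goes from +1.2 kcal/mol to +1.1 kcal/mol and so moves by 0.1 kcal/mol.

Over 202 counted pairs, made of 139 reactions of this class, the median size of a barrier's move is 3.4 kcal/mol, that of a gap's move 0.1 kcal/mol; 0.2 kcal/mol or less is the move of eight gaps in ten; among the 139 pairs with a called gap in electronic energy the order is the same in the zero-point-corrected energy for 138, the other way round for none and too close to call for 1; the count takes in this pair too.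

Where a further pair of the class comes in, what the gap is in electronic energy serves as the estimate in the zero-point-corrected energy, and eight of ten stay within 0.2 kcal/mol of that; the barriers themselves move at least twice as far: 3.4 kcal/mol in the median against 0.1 kcal/mol; what is counted is what the change of the kind of energy does to a pair's gap, not the error of the harmonic treatment.

Worked on this pair: a move of 0.1 kcal/mol, within the allowance of 0.2 kcal/mol; the order of the two holds, with the 2-fluorophenyl member the lower in electronic energy as in the zero-point-corrected energy.

How often such an estimate holds was counted on some computed cases of the class; for further cases it may hold less often.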